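`C[c:7]1[n:10][n:9][cH:4][n:6][n:1]1.C[Se][CH:8]=[CH2:11]`

The group on C8 is the one change. In the methylseleno member the alkene partner is `[CH2:11]=[CH:8][Se]C`, with the selenium group on C8. In the hydrogen member the partner is `[CH2:8]=[CH2:11]`, and C8 carries plain hydrogen in that place. The other reactant is the same in both: `Cc1nncnn1`.

I write the selenium reaction out as drawn: `C[c:7]1[n:10][n:9][cH:4][n:6][n:1]1.C[Se][CH:8]=[CH2:11]>>C[Se][C@H:8]1[C@@:7]2(C)[N:10]=[N:9][C@H:4]([N:6]=[N:1]2)[CH2:11]1`. I read it atom by atom. C7 carries the methyl group of the ring. C4 carries hydrogen. C8 and C11 are the two alkene carbons, and C11 is the methylene end. Two bonds form: C7-C8 and C4-C11. C8-C11 drops to a single bond. N1-N6 and N10-N9 rise to double bonds. In the product C7 and C4 are the bridgeheads. The group sits directly on C8, an atom that gains a bond. C11, its neighbour, gains the other bond.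

I have three questions. What does the change do to the barrier? What does it do to C7-C8, the bond at its own carbon? And what reaches C4-C11, at the other end of the alkene?

The barrier comes now. What follows is electronic energy at ωB97M-V/def2-TZVP on geometries from B3LYP-D3(BJ)/def2-SVP in the gas phase wherever nothing else is named, with each barrier counted from the separated molecules. For this pair, going from the hydrogen member to the methylseleno member raises the barrier in electronic energy above the separated molecules at ωB97M-V/def2-TZVP//B3LYP-D3(BJ)/def2-SVP in the gas phase by 2.4 kcal/mol, from 12.3 kcal/mol to 14.7 kcal/mol.

Next I look at each member's transition state, one bond at a time. By bond order is meant the Wiberg bond order in the IAO basis, by charge the IAO charge, at B3LYP-D3(BJ)/def2-SVP. I begin with C7-C8, the bond at the carbon with the group. How far has it come? In the calculation, the share of its change in bond order that C7-C8 has made at the transition state of the methylseleno member, 28%, is smaller than that at the transition state of the hydrogen member, 36%. Now I turn to C4-C11. How far has that one come? At the methylene end, the share of its change in bond order that C4-C11 has made at the transition state of the hydrogen member, 38%, is smaller than that at the transition state of the methylseleno member, 50%. How do the two bonds stand against each other within one member? I take the selenium structure: C4-C11 is further along than C7-C8 at the transition state of the methylseleno member. I take the hydrogen structure: C4-C11 and C7-C8 are about equally far along at the transition state of the hydrogen member. Where on the path do these structures stand? The transition state is early in both members.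

I move to the charge on the ring carbon that meets C8. The charge on C7 at the transition state of the methylseleno member, 0.17 e, is more negative than that at the transition state of the hydrogen member, 0.20 e. The alkene carbon that meets C4 is C11, and here the charge on C11 at the transition state of the methylseleno member, -0.28 e, is more negative than that at the transition state of the hydrogen member, -0.25 e. For the remaining two carbons, the two members are about the same in the charge on C4 and the charge on C8, all at the transition state.

Where does the step end? The reaction energy in electronic energy between the separate, relaxed molecules of the two sides at ωB97M-V/def2-TZVP//B3LYP-D3(BJ)/def2-SVP in the gas phase for the hydrogen member, -27.8 kcal/mol, is lower than that for the methylseleno member, -24.9 kcal/mol.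

Does the share of its change that C4-C11 has made at the transition state go along with the barrier in this pair?

In this pair the lower barrier in electronic energy above the separated molecules at ωB97M-V/def2-TZVP//B3LYP-D3(BJ)/def2-SVP in the gas phase goes with the smaller share of its change in bond order that C4-C11 has made at the transition state.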